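Look at what hangs on the reacting atoms in `C/[N:4]=[C:3](N)/[C:9](N)=[CH:6]/C>>C[N:4]1[C:3](N)=[C:9](N)[CH:6]1C`: C3 and C9 each carry an amino group, N4 carries a methyl group, and C6 carries a methyl group and one hydrogen. By its class are meant the steps of two public data sets, computed anew, that share its pattern of bonds formed, broken and changed in order between the same elements.

I read the starting material as an open chain of four atoms, N4, C3, C9 and C6, with a double bond at each end of the chain and a single bond in the middle. The carbon-nitrogen double bond is C3-N4, the carbon-carbon double bond is C9-C6, and the single bond C3-C9 joins the two. The amino groups stand on the two inner atoms of the chain, which are neighbouring carbons, and the methyl groups stand on the two outer atoms. N4 and C6 are the chain ends, with C3 and C9 between them. The starting material has no ring, and neither structure carries a formal charge. Neither amino group takes part in a bond that changes, and each methyl group stays on its atom as well.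

The step joins the two ends of the chain: C6-N4 forms, and it is the one new bond. No bond breaks outright. C3-N4 drops to a single bond, C9-C6 drops to a single bond, and C3-C9 rises to a double bond. The product is a four-membered ring of N4, C3, C9 and C6, whose one double bond lies between the two carbons bearing amino groups. N4 now bears three single bonds, and C6 bears its methyl group, its hydrogen and the new bond to N4.

Barriers from the minimum at the reactant end of the path, in electronic energy, in the gas phase, on geometries optimised at B3LYP-D3(BJ)/def2-SVP. This step's barrier is 52.2 kcal/mol at M06-2X/def2-TZVP and 50.3 kcal/mol at ωB97M-V/def2-TZVP: it moves by -1.9 kcal/mol. Eight of ten of the 261 steps of its class computed alike show a move between -2.2 kcal/mol and -1.2 kcal/mol, with a median of -1.6 kcal/mol: this step lies inside that span. In eight of ten or more of these steps the class's median, added to the barrier at M06-2X/def2-TZVP, gave the barrier at ωB97M-V/def2-TZVP to within 0.6 kcal/mol: on a next step of the class computed alike allow for that much. This step's own sum, 50.6 kcal/mol, misses its barrier at ωB97M-V/def2-TZVP by 0.3 kcal/mol: within the allowance; with nothing added the two barriers lie 1.9 kcal/mol apart; this step is one of the 261 steps counted.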